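`F[C:5]([CH:4]=[CH2:2])=[CH2:7].COC(=O)[C:9](Cl)=[CH2:1]`

Let us start with the bonds. C2-C1 forms and C7-C9 forms. In the same step C2-C4 drops to a single bond, C5-C7 drops to a single bond, C1-C9 drops to a single bond, and C4-C5 rises to a double bond. We draw the diene `[CH2:2]=[CH:4][C:5](=[CH2:7])F`, with fluorine on C5, and the alkene `[CH2:1]=[C:9](Cl)C(=O)OC`, with chlorine and the ester group on C9. The product `COC(=O)[C@]1(Cl)CCC=C(F)C1` is a six-membered ring. At the transition state the reacting atoms form a ring of six atoms, endo, with the diene s-cis.

How high is the barrier of this one saddle point, and how many different values can we quote for it? We fix a convention before anything else: barriers are counted from the separated molecules; unless something else is named they are given in electronic energy, in the gas phase, at ωB97M-V/def2-TZVP//B3LYP-D3(BJ)/def2-SVP. With that convention we write down a barrier of 18.4 kcal/mol in electronic energy above the separated molecules at ωB97M-V/def2-TZVP//B3LYP-D3(BJ)/def2-SVP in the gas phase.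

Now we change the kind of energy. Zero-point energy is the vibrational energy that a molecule keeps even in its ground vibrational state. With it included, we have a barrier of 19.9 kcal/mol in electronic energy with zero-point energy above the separated molecules at ωB97M-V/def2-TZVP//B3LYP-D3(BJ)/def2-SVP in the gas phase. For the next kind, going from electronic energy to enthalpy at B3LYP-D3(BJ)/def2-SVP in the gas phase moves the barrier, counted from the separated molecules, by 0.8 kcal/mol, which counts as about the same. What does free energy do? We get a barrier of 33.2 kcal/mol in free energy (harmonic, 1 atm) above the separated molecules at ωB97M-V/def2-TZVP//B3LYP-D3(BJ)/def2-SVP in the gas phase. With the low modes treated differently, the same saddle point has a barrier of 33.7 kcal/mol in free energy (low modes after Grimme, 1 atm) above the separated molecules at ωB97M-V/def2-TZVP//B3LYP-D3(BJ)/def2-SVP in the gas phase. With the other standard state, the calculation gives a barrier of 31.3 kcal/mol in free energy (harmonic, 1 M) above the separated molecules at ωB97M-V/def2-TZVP//B3LYP-D3(BJ)/def2-SVP in the gas phase. With both changes we arrive at a barrier of 31.8 kcal/mol in free energy (low modes after Grimme, 1 M) above the separated molecules at ωB97M-V/def2-TZVP//B3LYP-D3(BJ)/def2-SVP in the gas phase.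

What do other levels give for the same geometries? Side by side, on the geometries optimised at B3LYP-D3(BJ)/def2-SVP, the saddle point's and those of the minima on both sides, the barrier in electronic energy above the separated molecules in the gas phase comes to 10.9 kcal/mol at B3LYP-D3(BJ)/def2-SVP, 15.3 kcal/mol at B3LYP-D3(BJ)/def2-TZVP, 9.0 kcal/mol at PBE0-D3(BJ)/def2-SVP, 12.3 kcal/mol at PBE0-D3(BJ)/def2-TZVP and 18.4 kcal/mol at ωB97M-V/def2-TZVP. We then take each shift in turn against the level of the geometry. Set against B3LYP-D3(BJ)/def2-SVP, B3LYP-D3(BJ)/def2-TZVP//B3LYP-D3(BJ)/def2-SVP raises the barrier, counted from the separated molecules, by 4.4 kcal/mol, both in electronic energy in the gas phase. With the other functional, set against B3LYP-D3(BJ)/def2-SVP, PBE0-D3(BJ)/def2-SVP//B3LYP-D3(BJ)/def2-SVP lowers the barrier, counted from the separated molecules, by 1.9 kcal/mol, both in electronic energy in the gas phase. Set against B3LYP-D3(BJ)/def2-SVP, PBE0-D3(BJ)/def2-TZVP//B3LYP-D3(BJ)/def2-SVP raises the barrier, counted from the separated molecules, by 1.4 kcal/mol, both in electronic energy in the gas phase.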